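Take this step: `C[CH:5]=[O:8].N[C:4]1([OH:3])C[CH2:2]1>>C[CH:5]([OH:8])[CH2:2]C[C:4](N)=[O:3]`. The class of this step gathers steps that start from two molecules, drawn from a public data set and recomputed alike, in each of which, as here, a carbon-carbon bond forms, a hydrogen-oxygen bond forms, a carbon-carbon bond breaks, a hydrogen-oxygen bond breaks, a carbon-oxygen single bond becomes a double bond and a carbon-oxygen double bond becomes a single bond. Of a structure only the changing bonds, and which of them have an atom in common, decide on membership; 10 non-hydrogen atoms is the largest member's size.

Which bonds have to be made and broken? C5-C2 and O8-H3 form, while C2-C4 and O3-H3 break. Now, what are you starting from? One molecule is acetaldehyde: C5 is its carbonyl carbon, carrying a methyl group and one hydrogen, and O8 is its carbonyl oxygen. The other is a cyclopropane, a ring of three carbons. Look at C4, a ring carbon that carries an amino group and a hydroxyl group; O3 is the oxygen of that hydroxyl group and H3 its hydrogen. C2 is a ring methylene bonded to C4, and the third ring atom, an unlabelled methylene, links the two. What becomes of the ring? C2-C4 breaks, so the ring opens. C4-O3 rises to a double bond, and C5-O8 drops to a single bond. Where does H3 go? It leaves O3 and ends on O8. At the saddle point, C2, C4, O3, H3, O8 and C5 form a ring of six atoms. What do you get? An open chain, in which C5 now bears a hydroxyl group and the new bond to C2, and C4 is the carbonyl carbon of a primary amide.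

Gas phase, electronic energies, barriers from the separated molecules; the geometries come from B3LYP-D3(BJ)/def2-SVP. The barrier of this step: 13.5 kcal/mol at B3LYP-D3(BJ)/def2-SVP; 22.1 kcal/mol at ωB97M-V/def2-TZVP; the move, +8.6 kcal/mol. For that change the class's median is +9.9 kcal/mol over 119 steps computed alike; eight of ten lie between +7.4 kcal/mol and +12.7 kcal/mol; this step lies inside that span. The barrier at ωB97M-V/def2-TZVP of a next step computed alike is estimated by its barrier at B3LYP-D3(BJ)/def2-SVP with the class's median added, give or take 2.8 kcal/mol: the sum lay that near in eight of ten or more of the steps counted. Left as it stands, this step's 13.5 kcal/mol at B3LYP-D3(BJ)/def2-SVP lies 8.6 kcal/mol from its barrier at ωB97M-V/def2-TZVP; with the median added the sum reads 23.4 kcal/mol and misses by 1.3 kcal/mol: within the allowance. This step belongs to the 119 steps counted.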